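In `O=[C:1]=[CH:3]Cl`, C3 carries a chlorine and a hydrogen and is double-bonded to C1, which also holds a carbonyl oxygen. In `CCC(C)=[C:4]=[O:6]`, C4 is double-bonded on one side to O6 and on the other to a carbon bearing a methyl and an ethyl group.

The product `CC/C(C)=[C:4]1\[O:6][C:1](=O)[C@H:3]1Cl` holds a four-membered ring. C3-C4 forms, C1-O6 forms, C3-C1 drops to a single bond and C4-O6 drops to a single bond. C4 keeps its double bond to the carbon with the methyl and ethyl groups. The step drawn here, read from left to right, is a [2+2] cycloaddition of two ketenes to a 4-alkylidene beta-lactone (the diketene type).

How high is the barrier to this step, and from where is it counted? One saddle point carries several numbers under that name, all correct. As the convention for what comes, unless something else is named, an energy here is an electronic energy at ωB97M-V/def2-TZVP on geometries from B3LYP-D3(BJ)/def2-SVP in the gas phase, and a barrier is counted from the separated molecules. The step faces a 19.6 kcal/mol barrier in electronic energy above the separated molecules at ωB97M-V/def2-TZVP//B3LYP-D3(BJ)/def2-SVP in the gas phase.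

What becomes of that barrier as further terms join the bare electronic energy? Zero-point energy is the next term, and the step now has a 20.5 kcal/mol barrier in electronic energy with zero-point energy above the separated molecules at ωB97M-V/def2-TZVP//B3LYP-D3(BJ)/def2-SVP in the gas phase. Enthalpy comes after that, and the calculation arrives at a 20.0 kcal/mol barrier in enthalpy above the separated molecules at ωB97M-V/def2-TZVP//B3LYP-D3(BJ)/def2-SVP in the gas phase.

The free energy of activation is the free energy of the saddle point minus that of the starting state, the quantity that enters the exponent of a rate equation. In the harmonic treatment the step has a 33.0 kcal/mol barrier in free energy (harmonic, 1 atm) above the separated molecules at ωB97M-V/def2-TZVP//B3LYP-D3(BJ)/def2-SVP in the gas phase. Treated after Grimme, the low modes give a 33.7 kcal/mol barrier in free energy (low modes after Grimme, 1 atm) above the separated molecules at ωB97M-V/def2-TZVP//B3LYP-D3(BJ)/def2-SVP in the gas phase. The standard state is the last choice, and its change brings a 31.1 kcal/mol barrier in free energy (harmonic, 1 M) above the separated molecules at ωB97M-V/def2-TZVP//B3LYP-D3(BJ)/def2-SVP in the gas phase. Its counterpart with the other low-mode treatment is a 31.8 kcal/mol barrier in free energy (low modes after Grimme, 1 M) above the separated molecules at ωB97M-V/def2-TZVP//B3LYP-D3(BJ)/def2-SVP in the gas phase.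

Does the count have another starting point? So far the zero has been the separated molecules. The minimum at the reactant end of the path is a starting point of its own. From that minimum the step has a 23.3 kcal/mol barrier in electronic energy above the complex of the two partners at ωB97M-V/def2-TZVP//B3LYP-D3(BJ)/def2-SVP in the gas phase. The matching figure for the free energy is a 26.6 kcal/mol barrier in free energy (harmonic, 1 M) above the complex of the two partners at ωB97M-V/def2-TZVP//B3LYP-D3(BJ)/def2-SVP in the gas phase. For the two zeros themselves, counted from the complex of the two partners the barrier in electronic energy at B3LYP-D3(BJ)/def2-SVP in the gas phase is 5.8 kcal/mol higher than counted from the separated molecules. Keep basis-set superposition in mind: with a double-zeta basis, partners that sit close use each other's basis functions, so the complex and the saddle point both come out a few kcal/mol too low relative to the separated molecules.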